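`N#C[C@H:1]1C[C@H]2C[N:2]21`

Note to self, start from the drawing: C1 bears a cyano group and H1, and its direct neighbour N2 is a ring nitrogen with three carbon neighbours, C1 among them, and no hydrogen: `N#C[C@H:1]1C[C@H]2C[N:2]21>>N#C[C-:1]1C[C@H]2C[NH+:2]21`. What changes in this step is this: a hydrogen-nitrogen bond forms and a carbon-hydrogen bond breaks; the class of this step holds steps that start from one molecule, taken from two public data sets and computed anew, that share one pattern of such changes with it. Membership goes by the changing bonds and by which of them share an atom, not by what else the molecule bears; the largest member has 9 non-hydrogen atoms.

The reactant is a neutral bicyclic amine with five ring atoms: a four-membered ring and a three-membered ring, fused along the bond from the nitrogen to a ring methine carbon. The nitrogen belongs to both rings. C1 belongs to the four-membered ring alone, and a ring methylene is its other ring neighbour. A second methylene completes the three-membered ring, linking the nitrogen to the methine carbon. C1 is a stereocentre as drawn, carrying the cyano carbon, H1, N2 and that methylene. H1 is the one atom that changes partner, between two atoms already bonded to each other: C1-H1 breaks and N2-H1 forms. The product is new in its two formal charges: C1 now bears a formal minus charge and no hydrogen, with no stereo mark in the drawing, and N2 bears a formal plus charge with the former H1 as its fourth substituent.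

Both barriers count from the minimum at the reactant end of the path, at B3LYP-D3(BJ)/def2-SVP, with geometries and harmonic frequencies of that level, as an ideal gas at 298.15 K and 1 atm; in this class one molecule passes through the saddle point. A Gibbs free energy of activation adds to the electronic barrier the changes in zero-point energy, thermal enthalpy and, times minus the temperature, entropy. This step's barrier is 73.9 kcal/mol in electronic energy and 69.9 kcal/mol in free energy: a correction of -4.0 kcal/mol. By itself the entropy term is -0.2 kcal/mol: on one molecule's way to the saddle point, translation and nearly all rotation stay as they were. Counted over 197 of the class's steps, the correction has a median of -3.7 kcal/mol; the middle four fifths reach from -4.4 kcal/mol to -3.0 kcal/mol; the step told here lies inside that range. An estimate for a further step of the class: its electronic barrier with 3.7 kcal/mol taken off, give or take 0.7 kcal/mol; at least four counted steps in five bear that out. Checked on this step itself: 70.2 kcal/mol from the rule, 69.9 kcal/mol from the calculation, a distance of 0.3 kcal/mol, inside the margin.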